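Read from the drawing, `O=c1o[cH:3][cH:5][cH:9][cH:7]1.COC(OC)[CH:2]=[CH2:4]>>COC(OC)[C@H:2]1[C@H:3]2OC(=O)[C@H:7]([CH:9]=[CH:5]2)[CH2:4]1` places the ring oxygen beside C3 and the carbonyl carbon beside C7 on one partner, and a dimethoxymethyl group on C2 of the other, where C4 is a terminal methylene end.

The step drawn here, read from left to right, is a Diels-Alder reaction of a 2-pyrone with an alkene.

The pyrone `O=c1[cH:7][cH:9][cH:5][cH:3]o1` is a ring of six atoms, one of them oxygen, and one of its carbons is a carbonyl carbon. Written with localised bonds, C5-C3 and C7-C9 are its double bonds, and C9-C5 is the single bond between them. The alkene `[CH2:4]=[CH:2]C(OC)OC` has its double bond at C4-C2. The product `COC(OC)[C@@H:2]1[CH2:4][C@H:7]2[CH:9]=[CH:5][C@@H:3]1OC2=O` is one molecule with two new bonds: C7-C4 forms and C3-C2 forms. C4-C2 drops to a single bond, C5-C3 and C7-C9 each drop to a single bond, and C9-C5 rises to a double bond. No bond breaks as drawn. C3 and C7 are joined in the product by three bridges of two atoms each: C2 and C4, C5 and C9, and the ring oxygen with the carbonyl carbon. The product is drawn as a single stereoisomer, with C2, C3 and C7 as stereocentres.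

Geometries, harmonic frequencies and energies are all computed at B3LYP-D3(BJ)/def2-SVP in the gas phase; the class is one in which two molecules become one; a reaction energy here is the product side's energy less the reactant side's, taken between the separate, relaxed molecules of the two sides. This step's reaction energy: -31.0 kcal/mol in electronic energy, -26.1 kcal/mol with zero-point energy; the correction is +4.9 kcal/mol. The correction is a change in zero-point energy, the energy that every vibration keeps even at absolute zero: where two molecules join, part of their translation and rotation turns into new vibrations, which add to the product side's zero-point energy. Taking every class together, over 22,029 computed steps in which two molecules become one, none larger than 28 non-hydrogen atoms, the middle one of the corrections is +4.5 kcal/mol; four in five stay between +3.4 kcal/mol and +5.6 kcal/mol; where no class is known, add 4.5 kcal/mol to the electronic reaction energy and keep a margin of 1.1 kcal/mol. That count is mostly of cycloadditions, though, and a whole class of any kind can lie outside its margin. Among 317 counted steps of this class the median correction is +4.5 kcal/mol; +4.1 kcal/mol to +4.9 kcal/mol holds four in five; this step's own correction lies at the upper end of that range. With the class known, add 4.5 kcal/mol to a further step's electronic reaction energy to get the one with zero-point energy, with a margin of 0.4 kcal/mol (how far that range reaches from its median); both margins are on the correction between the two kinds of energy, neither on the level's own error. Here the rule by the count of molecules yields -26.5 kcal/mol and the calculation -26.1 kcal/mol: a gap of 0.4 kcal/mol, inside that rule's margin of 1.1 kcal/mol. With the class known, -31.0 kcal/mol plus 4.5 kcal/mol comes to -26.5 kcal/mol, which leaves 0.4 kcal/mol to the computed -26.1 kcal/mol, inside the class's margin of 0.4 kcal/mol; on this step neither rule is the closer.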